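`[CH:3]#[N+:2][NH-:7].FC(F)(F)Oc1ccc([C:5]#[N:9])cc1`

How far does the barrier of this step differ when I take it to another level of theory?

Two bonds have to be made, C3-N9 and N7-C5, in `[CH:3]#[N+:2][NH-:7].FC(F)(F)Oc1ccc([C:5]#[N:9])cc1>>FC(F)(F)Oc1ccc(-[c:5]2[nH:7][n:2][cH:3][n:9]2)cc1`. Nothing in the drawing comes apart completely: C3-N2 and N9-C5 are each drawn triple on the left, and both stand as ring bonds on the right. Start with the left-hand molecule. It is a chain of three atoms, with C3 at one end, N7 at the other and N2 between them. The cyano group of the second molecule supplies C5 and N9, and C5 carries the aryl ring with the trifluoromethoxy group. C3 has to reach N9 and N7 has to reach C5, so a ring of five atoms closes in the product, with the aryl ring on C5.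

The step drawn here, read from left to right, is a 1,3-dipolar cycloaddition of a nitrile imine to a nitrile.

At the saddle point, the reacting atoms form a ring of five atoms. That saddle point and the minima on both sides were optimised at B3LYP-D3(BJ)/def2-SVP in gas phase, and every other level here is a single point on those structures. How high does the saddle point stand above the complex? How much energy separates the two ends of the path? And for each further level, which way does the barrier shift, and by how much?

What follows is electronic energy at B3LYP-D3(BJ)/def2-SVP in the gas phase wherever nothing else is named, with each barrier counted from the complex of the two partners. The calculation gives the step a 14.3 kcal/mol barrier in electronic energy above the complex of the two partners at B3LYP-D3(BJ)/def2-SVP in the gas phase. The path also carries a reaction energy in electronic energy between the minima at the two ends of the path at B3LYP-D3(BJ)/def2-SVP in the gas phase that comes to -75.1 kcal/mol.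

Now keep those structures and turn to the next level. Here the step shows a 15.0 kcal/mol barrier in electronic energy above the complex of the two partners at B3LYP/6-31G(d)//B3LYP-D3(BJ)/def2-SVP in the gas phase. Its two ends give a reaction energy in electronic energy between the minima at the two ends of the path at B3LYP/6-31G(d)//B3LYP-D3(BJ)/def2-SVP in the gas phase that comes to -73.1 kcal/mol. Set against B3LYP-D3(BJ)/def2-SVP, B3LYP/6-31G(d)//B3LYP-D3(BJ)/def2-SVP moves the barrier, counted from the complex of the two partners, by 0.7 kcal/mol, which counts as about the same, both in electronic energy in the gas phase.

The last level keeps the basis set of the geometry's own level and brings in another functional. On the same structures, the step has a 16.3 kcal/mol barrier in electronic energy above the complex of the two partners at ωB97X-D/def2-SVP//B3LYP-D3(BJ)/def2-SVP in the gas phase. For its two ends, the calculation arrives at a reaction energy in electronic energy between the minima at the two ends of the path at ωB97X-D/def2-SVP//B3LYP-D3(BJ)/def2-SVP in the gas phase that comes to -84.4 kcal/mol. Set against B3LYP-D3(BJ)/def2-SVP, ωB97X-D/def2-SVP//B3LYP-D3(BJ)/def2-SVP raises the barrier, counted from the complex of the two partners, by 2.0 kcal/mol, both in electronic energy in the gas phase. Outside that comparison, ωB97M-V/def2-TZVP, which benchmarks usually find more accurate, gives this step a reaction energy of -78.3 kcal/mol on the same geometries.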